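The bonds to be made and broken are named by the atom labels of the reaction as drawn: `C/[N+:6]([O-:2])=[CH:9]/c1cccc(C#N)c1.C[C:7](C)=[S:1]>>C[N:6]1[O:2][C:7](C)(C)[S:1][C@H:9]1c1cccc(C#N)c1`. The step drawn here, read from left to right, is a 1,3-dipolar cycloaddition of a nitrone to a thiocarbonyl group. The left side holds two molecules. The nitrone `C/[N+:6]([O-:2])=[CH:9]/c1cccc(C#N)c1` has a double bond between C9 and N6, and it carries formal charges of opposite sign on two adjacent atoms: plus on N6, minus on O2. A methyl group stands on N6. C9 carries one hydrogen and a benzene ring, and that ring bears a cyano group in the meta position. The thiocarbonyl compound `C[C:7](C)=[S:1]` has a double bond between C7 and S1, and C7 carries two methyl groups. The right side holds one molecule, `C[N:6]1[O:2][C:7](C)(C)[S:1][C@H:9]1c1cccc(C#N)c1`, and it has no formal charges. Two bonds are new in it: C9-S1 joins the carbon of the nitrone to the sulfur of the thiocarbonyl compound, and O2-C7 joins the oxygen of the nitrone to the thiocarbonyl carbon. No pair of atoms bonded on the left is left unbonded on the right: C9-N6 drops to a single bond, and S1-C7 drops to a single bond. The product has a five-membered ring, read round as N6, O2, C7, S1, C9; the nitrone supplies three of these atoms and the thiocarbonyl compound two. C9 is drawn as a stereocentre with one configuration. The class is one in which two molecules become one; both reaction energies are taken between the separate, relaxed molecules of the two sides, the reactant side's energy being taken off the product side's; the level is B3LYP-D3(BJ)/def2-SVP in the gas phase, for geometries and harmonic frequencies too; 298.15 K, every species an ideal gas at 1 atm; the entropy term means minus the temperature times the entropy of the product side less that of the reactant side, so lost entropy shows as a plus. This step has an electronic reaction energy of -22.0 kcal/mol; in free energy it stands at -5.5 kcal/mol: a correction of +16.5 kcal/mol. The entropy term alone comes to +14.7 kcal/mol: the product is one molecule where two moved and turned freely, and that motion is now vibration; the remaining +1.8 kcal/mol of the correction comes from zero-point energy and thermal enthalpy. Over 30,148 computed steps of every class in which two molecules become one (up to 28 non-hydrogen atoms), the corrections centre on a median of +18.1 kcal/mol, with four in five between +16.0 kcal/mol and +19.8 kcal/mol; for a step whose class is not counted, that gives the rule by the count of molecules: electronic reaction energy plus 18.1 kcal/mol, margin 2.1 kcal/mol. That count is mostly of cycloadditions, though, and a whole class of any kind can lie outside its margin, often at about 15 kcal/mol. Counting this class alone, 48 steps give a median correction of +16.9 kcal/mol, four in five between +16.1 kcal/mol and +17.4 kcal/mol; the step told here stands inside that range. With the class known, add 16.9 kcal/mol to a further step's electronic reaction energy to get the one in free energy, with a margin of 0.8 kcal/mol, and at least four in five of the counted corrections lie that near the median; it is the correction's spread that the margin measures: how accurate the reaction energy is at this level is another matter. For this step the estimate by the count of molecules is -3.9 kcal/mol, the computed value -5.5 kcal/mol: 1.6 kcal/mol away, inside the count's margin of 2.1 kcal/mol. The class's rule on this step: -22.0 kcal/mol plus 16.9 kcal/mol gives -5.1 kcal/mol, which lies 0.4 kcal/mol from the computed -5.5 kcal/mol, inside the class's margin of 0.8 kcal/mol; here the class's rule comes nearer.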